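I read the groups at the reacting atoms off this drawing: `c1c(/C=C2\OC(=NC2=O)NOC[CH:2]=[CH2:4])cc(C(C)(C)C)c(c1C(C)(C)C)O.C1CCCC([C:1]#[N+:5][O-:6])C1>>[O:6]1[N:5]=[C:1](C2CCCCC2)[CH2:4][C@H:2]1CONC1=NC(=O)/C(=C/c2cc(C(C)(C)C)c(O)c(C(C)(C)C)c2)O1`. C4 is a terminal methylene. C2 is its alkene neighbour. C2 carries a methylene group bonded to an oxygen of the side arm. C1 carries the cyclohexyl ring. C1 is bonded to N5, and N5 to O6. In kind, the step is a cycloaddition of a nitrile oxide to a terminal alkene. I commit to the bonds. C4-C1 forms. C2-O6 forms. In the product C4-C2 becomes a single bond, and C1-N5 becomes a double bond.

Now the expectation from the structures. The forecaster was given the structures, the bonds that change, the method and the questions, but no number. The forecaster reasoned that C4 would be an unhindered terminal methylene. It argued that the carbon-carbon bond would be the stronger new bond. It expected C4-C1 to be the shorter contact at the transition state. The forecaster judged that C2 would be more hindered and that O6 would be a less diffuse terminus. It concluded that C2-O6 should be the longer contact. The forecaster thought that bending the dipole and distorting the alkene should cost energy. It reasoned that alkyl donation and dispersion attraction should lower that cost slightly. The source of the coordinates and energies is the neural network potential OrbMol v2. The potential stands in for ωB97M-V with def2-TZVPD. Energies and geometries both carry a correction from a small network taught on related steps at the potential's target DFT level.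

I turn to the transition state. The computed structure has C4-C1 measuring 2.11 Å and C2-O6 at 2.35 Å at the transition state. The forecast of 2.25 Å for C4-C1 turned out 0.14 Å too long. On the carbon-oxygen contact, the forecast of 2.40 Å for C2-O6 was 0.05 Å too long.

I want bond orders now. GFN2-xTB gave charges and Wiberg bond orders. The new bonds show C4-C1 with a bond order of 0.30 in the transition state and C2-O6 with a bond order of 0.19. Beside them stand C4-C2 with a bond order of 1.67, C1-N5 with a bond order of 2.09 and N5-O6 with a bond order of 1.33. Which molecule gives charge? The substrate has given up electron density at the saddle point, and the cyclohexyl nitrile oxide has taken up electron density at the transition state.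

Now the height. The scale is gas-phase electronic energy, from the separated molecules. I commit to the number: the step faces a barrier of 3.8 kcal/mol. The blind guess of 11.0 kcal/mol for the barrier came out 7.2 kcal/mol too high. Where does the step land? The drawn step comes with a -55.6 kcal/mol reaction energy between the separate, relaxed molecules of both sides. The barrier rests on one initial conformer. A hydrogen bond that is not drawn joins a hydrogen on nitrogen of the substrate to O6 at the start and at the transition state.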